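Student: What exactly happens, bond by bond, in `C[C:9](C)=[S+:2][O-:7].COC[C:1]#[CH:6]>>COC[C:1]1=[CH:6][C:9](C)(C)[S:2][O:7]1`?

Tutor: Two bonds have to be made: C9-C6 and O7-C1. No bond has to break: C9-S2 drops to a single bond, and C6-C1, a triple bond as drawn, is a double bond in the product. The step drawn here, read from left to right, is a 1,3-dipolar cycloaddition of a sulfine (a thiocarbonyl oxide) to an alkyne. To keep the two molecules apart, partner A is `C[C:9](C)=[S+:2][O-:7]`, which bears S2, O7 and C9, and partner B is `[CH:6]#[C:1]COC`, which bears C1 and C6. Now look at what sits on the reacting atoms. C9 carries two methyl groups, C6 a hydrogen, and C1 the chain with the ether oxygen. S2 has a formal positive charge and O7 a formal negative one. The product holds a five-membered ring of C1, C6, C9, S2 and O7.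

How long are the two new bonds at the saddle point? The optimised structure has C9-C6 at 2.15 Å and O7-C1 at 2.23 Å at the transition state, and the path runs in one stage. One word on terms: by bond order is meant the Wiberg bond order in the IAO basis, by charge the IAO charge, at B3LYP-D3(BJ)/def2-SVP. How far have the new bonds come? Here the bond order of O7-C1 at the transition state, 0.26, is smaller than that of C9-C6, 0.37. In the calculation, the two forming bonds have made 31% of their change in bond order on average at the transition state, and the transition state is early. What about the bonds inside the partners? The same structure has a bond order of 1.27 for C9-S2 at the transition state, a bond order of 2.47 for C6-C1 and a bond order of 1.15 for S2-O7.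

Which partner gives electrons to the other? In the calculation, partner B has given up 0.03 e of charge at the transition state, and partner A has taken up 0.03 e of charge at the transition state.

Now for the energies. Energies are given in free energy (low modes after Grimme, 1 M) at B3LYP-D3(BJ)/def2-TZVP//B3LYP-D3(BJ)/def2-SVP in the gas phase and a barrier is counted from the complex of the two partners, unless something else is named. On the orbital side, the gap from the HOMO of partner A to the LUMO of partner B at B3LYP-D3(BJ)/def2-SVP, 6.9 eV, is larger than the gap from the HOMO of partner B to the LUMO of partner A at B3LYP-D3(BJ)/def2-SVP, 5.6 eV. How high is the climb? The calculation gives a barrier that comes to 27.1 kcal/mol above the complex of the two partners, in free energy (low modes after Grimme, 1 M) at B3LYP-D3(BJ)/def2-TZVP//B3LYP-D3(BJ)/def2-SVP in the gas phase. What does it cost to bend each partner into shape? Here the 16.5 kcal/mol of electronic energy to distort partner A, the 8.8 kcal/mol of electronic energy to distort partner B and the electronic interaction energy of -13.3 kcal/mol between them add up to the barrier of 12.0 kcal/mol in electronic energy above the separated molecules at B3LYP-D3(BJ)/def2-SVP in the gas phase. Where does the step end? The path closes with a reaction energy that comes to -31.4 kcal/mol between the minima at the two ends of the path, in free energy (low modes after Grimme, 1 M) at B3LYP-D3(BJ)/def2-TZVP//B3LYP-D3(BJ)/def2-SVP in the gas phase.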